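`CC(C)(C)[C:7]1=[CH:3][S:8][C@H:1]1C`

Let us begin at the board with the ring as drawn. The reactant is a four-membered ring with one sulfur atom in it. A tert-butyl group stands on C7, and C7 carries the ring's double bond to C3. C3 bears one hydrogen and no other group. S8 is bonded to C3 on one side and to C1 on the other, and it carries nothing beyond those two bonds. C1 bears a methyl group and a hydrogen, and C1 is also bonded to C7. So the two carbon groups stand on the neighbouring ring carbons C7 and C1, and the methyl-bearing carbon C1 is the one joined to sulfur.

Written out, the step is `CC(C)(C)[C:7]1=[CH:3][S:8][C@H:1]1C>>CC(C)(C)/[C:7](=[CH:1]\C)[CH:3]=[S:8]`. As drawn, from left to right, this step is a four-electron ring opening of a 2H-thiete.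

Now we read across the arrow. S8-C1 breaks, and the ring is gone. S8-C3 rises to a double bond. C7-C1 rises to a double bond. C3-C7 drops to a single bond. On the right-hand side, C7 still bears the tert-butyl group, C3 ends in a carbon-sulfur double bond, and C1 keeps its methyl group and its hydrogen.

For the numbers to come, unless something else is named, an energy here is an electronic energy at B3LYP-D3(BJ)/def2-SVP in the gas phase and a barrier is counted from the minimum at the reactant end of the path. Likewise, the bond orders are of Wiberg's kind, in the IAO basis. Along the path the bonds change in one stage.

Our eyes go to S8-C1, the bond that breaks. 2% of the way along the stretch of the path in which the bonds change, the electronic energy at B3LYP-D3(BJ)/def2-SVP in the gas phase lies 10.9 kcal/mol above the minimum at the reactant end of the path; S8-C1 measures 2.05 Å (bond order 0.92).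

Where does the transition state lie? The transition state comes at 55% of the stretch of the path in which the bonds change. Early or late is judged here by the bond order: the breaking bond has come 50% of its way at the transition state (early under 40%, late over 60%), which makes it central; the place on the way, in per cent of the stretch, is a second measure.

At which point of the stretch is S8-C1 at the middle of its change? S8-C1 is half changed at 55% of the stretch of the path in which the bonds change.

We go back to S8-C1 at that place on the path. 55% of the way along the stretch of the path in which the bonds change, the electronic energy at B3LYP-D3(BJ)/def2-SVP in the gas phase lies 23.8 kcal/mol above the minimum at the reactant end of the path; S8-C1 measures 2.48 Å (bond order 0.56). At 55% of that stretch the path is not yet at its end: the energy there lies 23.2 kcal/mol above the minimum at the product end of the path. The calculation gives a reaction energy of 0.6 kcal/mol in electronic energy between the minima at the two ends of the path at B3LYP-D3(BJ)/def2-SVP in the gas phase.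

How high is the barrier of this step? Here the calculation finds a barrier that comes to 23.8 kcal/mol in electronic energy above the minimum at the reactant end of the path at B3LYP-D3(BJ)/def2-SVP in the gas phase, and beside it stands a barrier that comes to 29.8 kcal/mol in electronic energy above the minimum at the reactant end of the path at ωB97M-V/def2-TZVP//B3LYP-D3(BJ)/def2-SVP in the gas phase.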